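`N#C/[CH:6]=[CH:7]/[CH2:9][Si:2](F)(F)F>>N#C[C@@H:6]([CH:7]=[CH2:9])[Si:2](F)(F)F`

`F[Si:2](F)(F)[CH2:9]/[CH:7]=[CH:6]/c1cccnc1>>F[Si:2](F)(F)[C@@H:6](c1cccnc1)[CH:7]=[CH2:9]`

Taken from left to right as drawn, the one reaction is a 1,3-silyl shift of an allylsilane and so is the other.

The single change between the two structures is the group on C6: a cyano group in the cyano member, a 3-pyridyl group in the 3-pyridyl member. The cyano group is bonded to C6 through its carbon, the 3-pyridyl group through a carbon of its six-membered ring, with one ring carbon between that carbon and the ring nitrogen. On the left-hand side of each reaction stands an open-chain allylsilane: C6 is double-bonded to C7, C7 is single-bonded to C9, and C9, a methylene carbon, carries the trifluorosilyl group through Si2. On the right-hand side stands an isomer with Si2 on C6 and a terminal vinyl unit made up of C7 and C9. The Si2-C6 bond is new on the right-hand side. The Si2-C9 bond is lost. C7-C6 drops to a single bond, and C9-C7 rises to a double bond. On the left-hand side the changed group sits on C6, an atom whose bonds change, with C7 between C6 and the silicon-bearing C9. On the right-hand side the group is again on C6, now sharing that carbon with the trifluorosilyl group, and C6 is drawn as a stereocentre.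

Structures are not part of the comparison: reactants and products are those of B3LYP-D3(BJ)/def2-SVP, and so are the harmonic frequencies; a reaction energy is, for both members, the difference between the reactant and the product, each at its lowest located minimum, left-hand side subtracted from right-hand side; the reaction energies compared come from the single level B3LYP-D3(BJ)/def2-SVP, for the gas phase; reaction energies are ranked with their signs, the more negative being the lower, and not ranked at 1.0 kcal/mol or less apart; the zero-point-corrected energy of a molecule is its electronic energy together with what its harmonic vibrations hold at absolute zero.

In electronic energy, 7.3 kcal/mol is computed as the reaction energy of the cyano member, 6.0 kcal/mol as that of the 3-pyridyl member, so that the 3-pyridyl member lies 1.3 kcal/mol lower.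

The reaction energies in the zero-point-corrected energy are 7.2 kcal/mol (the cyano member) and 5.8 kcal/mol (the 3-pyridyl member): a difference of 1.4 kcal/mol, and the 3-pyridyl member lies lower.

The difference, the 3-pyridyl member's reaction energy less the cyano member's, is what a formal exchange would cost or give: the 3-pyridyl member's reaction forwards together with the cyano member's backwards.

The cyano member's reaction energy shifts by -0.1 kcal/mol between electronic energy and the zero-point-corrected energy; the 3-pyridyl member's shifts by -0.2 kcal/mol; the difference was -1.3 kcal/mol and becomes -1.4 kcal/mol: a change of 0.1 kcal/mol.

Within the class (241 counted pairs from 183 reactions), a pair's difference changes by a median of 0.2 kcal/mol, against 0.2 kcal/mol for a reaction energy alone, both as sizes; in eight pairs out of ten the change is 0.3 kcal/mol or less; 133 pairs can be ranked in electronic energy, and in the zero-point-corrected energy the ranking is unchanged in 120, reversed in none and lost, as too close, in 13; that count includes this pair.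

If the pair is a new one of this class, the difference in electronic energy serves as the estimate in the zero-point-corrected energy, to within 0.3 kcal/mol eight times out of ten; the ranking is kept in 120 of 133 ranked pairs; in this class one reaction energy alone shifts no more than a difference changes: 0.2 kcal/mol against 0.2 kcal/mol in the median; agreement between the two settings is counted; the accuracy of the harmonic treatment is a separate matter.

Held against that rule, this pair's difference changes by 0.1 kcal/mol, within the rule's 0.3 kcal/mol; the 3-pyridyl member stays the lower member, in electronic energy and in the zero-point-corrected energy.

How often such an estimate holds was counted on some computed cases of the class; for further cases it may hold less often.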